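Question: for the rearrangement `CS/[CH:3]=[CH:5]/[CH2:8][O:2][CH:1]=[CH2:4]>>CS[C@H:3]([CH2:4][CH:1]=[O:2])[CH:5]=[CH2:8]`, how high is the barrier, how long are the two changing sigma bonds at the saddle point, and where along the path does that saddle point lie?

The forecaster could see the drawn structures of `[CH2:4]=[CH:1][O:2][CH2:8]/[CH:5]=[CH:3]/SC` and `[CH2:8]=[CH:5][C@@H:3]([CH2:4][CH:1]=[O:2])SC`, the list of bonds that change, and the level and the medium. It could see no energy, no distance and no bond order. The drawing itself says this. O2 links the vinyl unit C1, C4 to the allyl unit C8, C5, C3, and C3 carries the methylthio group. C4-C3 forms and O2-C8 breaks. C1-O2 rises to a double bond, which gives the aldehyde. C8-C5 rises to a double bond, which gives the terminal vinyl group of the product. C4-C1 drops to a single bond, and C5-C3 drops to a single bond. The reacting atoms form a ring of six atoms at the transition state, in a chair.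

From these structures the forecaster reasoned that the carbon-oxygen cleavage would run ahead of the carbon-carbon bond formation. It reasoned that the allyl fragment would then carry some positive, delocalised character, while the oxygen end would look like an enolate. The forecaster thought that a sulfur lone pair at the terminus of the allyl fragment would stabilise such a distribution of charge. It therefore expected a barrier below that of the unsubstituted parent. The forecaster argued that the same effect should stretch both changing bonds at the saddle point beyond those of the parent. It also expected the shift of the pi bonds to be partly done there, with neither a reactant-like nor a product-like geometry in command, so it guessed a central position for the transition state.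

Now the geometry from the calculation. The new carbon-carbon bond comes out with a C4-C3 distance of 2.38 Å at the transition state, on its way to a C4-C3 distance of 1.54 Å at the product end of the path. The blind forecast of 2.35 Å for C4-C3 at the transition state was 0.03 Å too short, which counts as a hit. The ether bond starts with an O2-C8 distance of 1.43 Å at the reactant end of the path and the optimised saddle point has an O2-C8 distance of 2.02 Å at the transition state. For this bond, the forecast of 1.95 Å for O2-C8 was 0.07 Å too short, which counts as a hit.

The next question is how far the bonding has changed at that geometry. As a convention, charges are IAO charges and bond orders are Wiberg bond orders in the IAO basis, at B3LYP-D3(BJ)/def2-SVP. The two sigma bonds show a C4-C3 bond order of 0.30 at the transition state and an O2-C8 bond order of 0.36. Around the rest of the ring stand a C1-O2 bond order of 1.43, a C8-C5 bond order of 1.47 and a C4-C1 bond order of 1.50, and the sixth edge has a C5-C3 bond order of 1.42. Expressed as progress, C4-C3 has covered 31% of the way to its product bond order, and O2-C8 has covered 62% of the way to its product bond order. On average the two forming and breaking bonds stand at 46% of their change in bond order. On the position of the saddle point, the blind forecast that the transition state would be central holds: this is a central transition state.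

What remains is the energy. For everything that follows, the level is ωB97M-V/def2-TZVP//B3LYP-D3(BJ)/def2-SVP in the gas phase and the energies are given in electronic energy, unless something else is named; a barrier is counted from the reactant at its lowest located minimum. The product side lies at a reaction energy in electronic energy between the separate, relaxed molecules of the two sides at ωB97M-V/def2-TZVP//B3LYP-D3(BJ)/def2-SVP in the gas phase that comes to -16.3 kcal/mol. The climb to the chair saddle point amounts to a 33.0 kcal/mol barrier in electronic energy above the reactant at its lowest located minimum at ωB97M-V/def2-TZVP//B3LYP-D3(BJ)/def2-SVP in the gas phase. The blind forecast of 24.0 kcal/mol for the barrier in electronic energy above the reactant at its lowest located minimum at ωB97M-V/def2-TZVP//B3LYP-D3(BJ)/def2-SVP in the gas phase was 9.0 kcal/mol too low.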